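`O=[N+]([O-])c1ccc([Se@@:8]([CH2:5][CH3:4])=[O:6])cc1`

Which bonds change in the step below, and what barrier does the calculation give for it? On the reacting selenium, Se8, sit three groups as drawn: the oxygen O6, the ethyl group through its methylene carbon C5, and a benzene ring that carries a nitro group at the position para to selenium. The reaction as drawn is `O=[N+]([O-])c1ccc([Se@@:8]([CH2:5][CH3:4])=[O:6])cc1>>[CH2:4]=[CH2:5].O=[N+]([O-])c1ccc([Se:8][OH:6])cc1`. The step drawn here, read from left to right, is a selenoxide syn elimination.

The reactant `[CH3:4][CH2:5][Se@@:8](=[O:6])c1ccc([N+](=O)[O-])cc1` is one neutral molecule overall: the nitro group is drawn with a positive nitrogen and a negative oxygen, and those charges cancel. Selenium is drawn as a stereocentre, with O6 on a double bond to it. C5 bears two hydrogens and is bonded to Se8 and to C4. C4 is the methyl end of the ethyl group, and one of its three hydrogens is H4, the one that reacts. O6 bears no hydrogen in the reactant. The ring carbon bonded to Se8 keeps that bond, and neither the ring nor the nitro group takes part in any bond change.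

H4-C4 breaks and H4-O6 forms, which carries H4 from carbon to oxygen. C5-Se8 breaks, which frees the two-carbon unit from selenium. C4-C5 rises to a double bond. The products are ethene, `[CH2:4]=[CH2:5]`, with its new double bond between two methylene ends, and `O=[N+]([O-])c1ccc([Se:8][OH:6])cc1`, in which O6 now bears the former H4 and stands on a singly bonded selenium that keeps its ring.

Electronic energies in the gas phase, barriers from the reactant at its lowest located minimum; both levels on geometries from B3LYP-D3(BJ)/def2-SVP. This step's barrier reads 18.3 kcal/mol at B3LYP-D3(BJ)/def2-SVP and 20.9 kcal/mol at B3LYP-D3(BJ)/def2-TZVP, a move by +2.6 kcal/mol. Among the 57 steps of its class computed alike the median move is +2.6 kcal/mol; between +1.7 kcal/mol and +3.2 kcal/mol lie eight of ten: this step lies inside that span. What to allow for on a next step of this class computed alike: 0.9 kcal/mol around the barrier at B3LYP-D3(BJ)/def2-SVP with the class's median added, as in eight of ten or more of these steps. On this step itself 18.3 kcal/mol with the median added gives 20.9 kcal/mol, 0.0 kcal/mol from the 20.9 kcal/mol at B3LYP-D3(BJ)/def2-TZVP: within that allowance; without the median added the miss is 2.6 kcal/mol; this step is one of the 57 steps counted.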